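Start with the groups on the reacting atoms in `CC(=O)O/[CH:9]=[CH:2]\[CH:1]=[CH2:4].FC(F)[CH:3]=[O:5]>>CC(=O)O[C@H:9]1[CH:2]=[CH:1][CH2:4][O:5][C@H:3]1C(F)F`. C9 carries an acetoxy group, while C4 at the other end of the diene is a bare methylene end. The aldehyde carbon C3 carries the difluoromethyl group and is double-bonded to O5.

As drawn, from left to right, this step is a hetero-Diels-Alder reaction of a diene with a heterodienophile.

As drawn, C9-C3 and C4-O5 form, so a six-membered ring closes. C2-C1 rises to a double bond, while C9-C2, C1-C4 and C3-O5 each drop to a single bond.

The forecaster reasoned that the acetoxy oxygen would feed electron density into the diene. It expected the difluoromethyl group to make C3 strongly electrophilic. The forecaster thought that this pairing should ease the climb. It also expected a cost for bringing the diene into its reacting shape. The forecaster judged a carbonyl pi bond a weaker partner than an alkene, and it thought these costs would offset part of that ease. The forecaster reasoned that turning two pi bonds into two sigma bonds should release energy. It expected the strong carbon-oxygen pi bond to keep that gain smaller than for an all-carbon partner.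

Turning to energies, here the level is ωB97M-V/def2-TZVP//B3LYP-D3(BJ)/def2-SVP in the gas phase, energies are told in electronic energy and a barrier is measured from the separated molecules, save where something else is named. The transition state computed for this step is the exo one; the endo one lies lower in energy. How high is the climb? The calculation gives a barrier of 27.8 kcal/mol above the separated molecules, in electronic energy at ωB97M-V/def2-TZVP//B3LYP-D3(BJ)/def2-SVP in the gas phase. The blind forecast of 27.0 kcal/mol for the barrier in electronic energy above the separated molecules at ωB97M-V/def2-TZVP//B3LYP-D3(BJ)/def2-SVP in the gas phase lies 0.8 kcal/mol under the calculated value and counts as a hit.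

Zero-point energy is the vibrational energy a molecule retains even in its lowest state. Counting it gives a barrier of 29.8 kcal/mol above the separated molecules, in electronic energy with zero-point energy at ωB97M-V/def2-TZVP//B3LYP-D3(BJ)/def2-SVP in the gas phase. Enthalpy comes next, with a barrier of 28.7 kcal/mol above the separated molecules, in enthalpy at ωB97M-V/def2-TZVP//B3LYP-D3(BJ)/def2-SVP in the gas phase. For free energy, the saddle point stands at a barrier of 44.0 kcal/mol above the separated molecules, in free energy (harmonic, 1 atm) at ωB97M-V/def2-TZVP//B3LYP-D3(BJ)/def2-SVP in the gas phase. Another treatment of the low modes gives a barrier of 44.4 kcal/mol above the separated molecules, in free energy (low modes after Grimme, 1 atm) at ωB97M-V/def2-TZVP//B3LYP-D3(BJ)/def2-SVP in the gas phase. With the standard state changed, the two treatments come to a barrier of 42.1 kcal/mol above the separated molecules, in free energy (harmonic, 1 M) at ωB97M-V/def2-TZVP//B3LYP-D3(BJ)/def2-SVP in the gas phase and a barrier of 42.5 kcal/mol above the separated molecules, in free energy (low modes after Grimme, 1 M) at ωB97M-V/def2-TZVP//B3LYP-D3(BJ)/def2-SVP in the gas phase.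

Now the method, on unchanged structures. Keeping the structures of the saddle point and of the minima on both sides as B3LYP-D3(BJ)/def2-SVP gave them, the barrier in electronic energy above the separated molecules in the gas phase is 21.4 kcal/mol at B3LYP-D3(BJ)/def2-SVP, 26.6 kcal/mol at B3LYP-D3(BJ)/def2-TZVP, 20.2 kcal/mol at PBE0-D3(BJ)/def2-SVP, 28.2 kcal/mol at ωB97X-D/6-311+G(d,p) and 27.8 kcal/mol at ωB97M-V/def2-TZVP. Set against the geometry's own level, from B3LYP-D3(BJ)/def2-SVP to B3LYP-D3(BJ)/def2-TZVP//B3LYP-D3(BJ)/def2-SVP the barrier, counted from the separated molecules, rises by 5.2 kcal/mol; both barriers are in electronic energy in the gas phase. In the same comparison, from B3LYP-D3(BJ)/def2-SVP to ωB97X-D/6-311+G(d,p)//B3LYP-D3(BJ)/def2-SVP the barrier, counted from the separated molecules, rises by 6.8 kcal/mol; both barriers are in electronic energy in the gas phase. From B3LYP-D3(BJ)/def2-SVP to PBE0-D3(BJ)/def2-SVP//B3LYP-D3(BJ)/def2-SVP the barrier, counted from the separated molecules, falls by 1.2 kcal/mol; both barriers are in electronic energy in the gas phase.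

Solvent comes in last. For acetonitrile, at B3LYP-D3(BJ)/def2-SVP, in electronic energy, a conductor-like polarizable continuum model of acetonitrile in place of the gas phase moves the barrier, counted from the separated molecules, by 0.0 kcal/mol: the two values count as about the same, and at B3LYP-D3(BJ)/def2-SVP, in electronic energy, the SMD (solvation model based on density) continuum model of acetonitrile in place of the gas phase moves the barrier, counted from the separated molecules, by 0.5 kcal/mol: the two values count as about the same. For toluene, at B3LYP-D3(BJ)/def2-SVP, in electronic energy, a conductor-like polarizable continuum model of toluene in place of the gas phase moves the barrier, counted from the separated molecules, by 0.1 kcal/mol: the two values count as about the same, and at B3LYP-D3(BJ)/def2-SVP, in electronic energy, the SMD (solvation model based on density) continuum model of toluene in place of the gas phase moves the barrier, counted from the separated molecules, by 0.2 kcal/mol: the two values count as about the same.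

The path ends with a reaction energy of -30.2 kcal/mol between the minima at the two ends of the path, in electronic energy at ωB97M-V/def2-TZVP//B3LYP-D3(BJ)/def2-SVP in the gas phase. The geometry's own level shows a reaction energy of -25.8 kcal/mol between the minima at the two ends of the path, in electronic energy at B3LYP-D3(BJ)/def2-SVP in the gas phase. The same step has a reaction energy of -33.1 kcal/mol between the separate, relaxed molecules of the two sides, in electronic energy at ωB97M-V/def2-TZVP//B3LYP-D3(BJ)/def2-SVP in the gas phase. The blind forecast of -16.0 kcal/mol for the reaction energy in electronic energy between the separate, relaxed molecules of the two sides at ωB97M-V/def2-TZVP//B3LYP-D3(BJ)/def2-SVP in the gas phase lies 17.1 kcal/mol over the calculated value.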